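Which groups sit on the reacting atoms? The step as drawn is `COC(=O)[C:5]1=[C:8](OC)[CH2:3][CH2:7]1>>COC(=O)[C:5]([C:8](OC)=[CH2:3])=[CH2:7]`. The four-membered carbon ring carries an ester group on C5 and a methoxy group on C8, at the two ends of its double bond, while C3 and C7 are bare methylene carbons. C3-C7 breaks, while C3-C8 and C5-C7 each rise to a double bond and C8-C5 drops to a single bond.

As drawn, from left to right, this step is an electrocyclic ring opening of a cyclobutene.

Two things have to be known: what the step costs and what it gives back. The forecaster reasoned that the two groups on one double bond would stabilise the ring as a push-pull alkene. In the product their effects would no longer reinforce each other through a single pi bond. The forecaster expected the two groups to twist the central bond of the diene and weaken its conjugation. Both losses should erode the gain from opening the ring. The forecaster expected the step to stay downhill. For the cost, the forecaster judged C3-C7 to be an ordinary unactivated single bond, which is right only in that its carbons bear no substituents: the bond is in fact strained and allylic. The groups on C5 and C8 were expected to have a limited influence on the transition state. The loss of the push-pull stabilisation should nudge the barrier slightly upward.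

What convention must be fixed before any energy can mean something? The level is ωB97M-V/def2-TZVP//B3LYP-D3(BJ)/def2-SVP in the gas phase, the energies are given in electronic energy and a barrier is counted from the reactant at its lowest located minimum, unless something else is named. For this saddle point the calculation finds a 38.7 kcal/mol barrier at ωB97M-V/def2-TZVP//B3LYP-D3(BJ)/def2-SVP in the gas phase, in electronic energy, above the reactant at its lowest located minimum. On the height of the climb, the blind forecast of 34.0 kcal/mol for the barrier in electronic energy above the reactant at its lowest located minimum at ωB97M-V/def2-TZVP//B3LYP-D3(BJ)/def2-SVP in the gas phase lies 4.7 kcal/mol under the calculated value.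

Is that the only possible starting point for the count? The path has a minimum at its own reactant end, and a sceptic asks about that as well. Counted from there, the climb comes out as a 38.7 kcal/mol barrier at ωB97M-V/def2-TZVP//B3LYP-D3(BJ)/def2-SVP in the gas phase, in electronic energy, above the minimum at the reactant end of the path.

Does the height depend on the method chosen? Level after level on the same structures (the saddle point and the minima on both sides, from B3LYP-D3(BJ)/def2-SVP), the barrier in electronic energy above the reactant at its lowest located minimum in the gas phase reads 36.3 kcal/mol at B3LYP-D3(BJ)/def2-SVP, 34.3 kcal/mol at B3LYP-D3(BJ)/def2-TZVP, 42.3 kcal/mol at ωB97X-D/def2-SVP and 38.7 kcal/mol at ωB97M-V/def2-TZVP. How large is each move away from the method of the geometry? Set against B3LYP-D3(BJ)/def2-SVP, B3LYP-D3(BJ)/def2-TZVP//B3LYP-D3(BJ)/def2-SVP lowers the barrier, counted from the reactant at its lowest located minimum, by 2.0 kcal/mol; both barriers are in electronic energy in the gas phase. Set against B3LYP-D3(BJ)/def2-SVP, ωB97X-D/def2-SVP//B3LYP-D3(BJ)/def2-SVP raises the barrier, counted from the reactant at its lowest located minimum, by 6.0 kcal/mol; both barriers are in electronic energy in the gas phase.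

Where does the step lead?

The path ends with a reaction energy of 5.0 kcal/mol at ωB97M-V/def2-TZVP//B3LYP-D3(BJ)/def2-SVP in the gas phase, in electronic energy, between the minima at the two ends of the path. The geometry's method shows a reaction energy of 4.7 kcal/mol at B3LYP-D3(BJ)/def2-SVP in the gas phase, in electronic energy, between the minima at the two ends of the path. The step also has a reaction energy of 0.6 kcal/mol at ωB97M-V/def2-TZVP//B3LYP-D3(BJ)/def2-SVP in the gas phase, in electronic energy, between the reactant and the product, each at its lowest located minimum. The blind forecast of -7.0 kcal/mol for the reaction energy in electronic energy between the reactant and the product, each at its lowest located minimum at ωB97M-V/def2-TZVP//B3LYP-D3(BJ)/def2-SVP in the gas phase lies 7.6 kcal/mol under the calculated value.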